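`CO[C:8]([O:7][CH2:1][C:9](C(C)(C)C)=[CH2:5])=[S:2]`

A tert-butyl group sits on C9 and a methoxy group on C8 in the reaction `CO[C:8]([O:7][CH2:1][C:9](C(C)(C)C)=[CH2:5])=[S:2]>>CO[C:8](=[O:7])[S:2][CH2:5][C:9](C(C)(C)C)=[CH2:1]`. As drawn, from left to right, this step is a concerted [3,3] rearrangement of an O-allylic thiono compound to the S-allylic thiolo compound. In the reactant, C8 carries three heteroatoms: the methoxy oxygen, O7 through a single bond and S2 through a double bond. O7 links C8 to the methylene carbon C1. C1 is bonded to C9, and C9 is joined by a double bond to C5, a terminal methylene carbon with two hydrogens. The atoms S2, C8, O7, C1, C9 and C5 make an open chain of six atoms, with S2 at one end and C5 at the other. Between these ends S2-C5 forms, and O7-C1 breaks. C8-O7 rises to a double bond, leaving C8 a carbonyl carbon, and S2-C8 drops to a single bond. C1-C9 rises to a double bond, leaving C1 the terminal methylene carbon, and C9-C5 drops to a single bond, with C5 now bearing sulfur. The geometries come from B3LYP-D3(BJ)/def2-SVP; the barriers, electronic energies in the gas phase, count from the reactant at its lowest located minimum. From B3LYP/def2-SVP to B3LYP-D3(BJ)/def2-SVP this step's barrier goes from 28.7 kcal/mol to 25.2 kcal/mol: by -3.5 kcal/mol. The class's own record, 201 steps computed alike: a median move of -2.2 kcal/mol, eight of ten from -3.5 kcal/mol to -1.0 kcal/mol: this step lies at the lower edge of that span. Take the barrier at B3LYP/def2-SVP of a next step computed alike and add the median of its class; the barrier at B3LYP-D3(BJ)/def2-SVP should lie within 1.3 kcal/mol of that: eight of ten or more of the counted steps lay inside. If nothing is added, this step's barrier at B3LYP/def2-SVP is 3.5 kcal/mol off the one at B3LYP-D3(BJ)/def2-SVP; once the median is added the distance is 1.3 kcal/mol (the sum: 26.5 kcal/mol): within the allowance. This step belongs to the 201 steps counted.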